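Two new bonds have to be made in `C/[N+:9]([O-:3])=[CH:2]/C1CC1.C/[CH:6]=[CH:4]/OC(F)(F)F>>C[N:9]1[O:3][C@@H:6](C)[C@H:4](OC(F)(F)F)[C@@H:2]1C1CC1`: C2-C4 and O3-C6. Of the bonds as drawn, none is severed outright. C2-N9 drops to a single bond, and C4-C6 drops to a single bond. The step drawn here, read from left to right, is a 1,3-dipolar cycloaddition of a nitrone to an alkene.

On the left, N9 carries a methyl group and O3, with a formal positive charge on N9 and a formal negative charge on O3, while C2 bears the cyclopropyl group. In the alkene, C6 carries a methyl group and C4 carries the trifluoromethoxy group. C2 joins C4 and O3 joins C6, so the new ring holds N9, O3, C6, C4 and C2, five atoms in all.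

The saddle point of this step and the minima on both sides were optimised at B3LYP-D3(BJ)/def2-SVP; every other level named below is a single point on those geometries. At that saddle point the reacting atoms form a ring of five atoms, and the arrangement is endo. Endo and exo go by the alkene's methyl group here, and not by its ether group. Two questions are open. How high does the saddle point stand above the separated molecules, and what energy lies between the two sides of the step? And how far do these numbers differ from level to level?

What follows is electronic energy at B3LYP-D3(BJ)/def2-SVP in the gas phase, with each barrier counted from the separated molecules, wherever nothing else is named. For the geometry's own level, the calculation finds a barrier that comes to 13.2 kcal/mol above the separated molecules, in electronic energy at B3LYP-D3(BJ)/def2-SVP in the gas phase. The overall step comes out with a reaction energy that comes to -30.7 kcal/mol between the separate, relaxed molecules of the two sides, in electronic energy at B3LYP-D3(BJ)/def2-SVP in the gas phase.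

The opening single point takes away the dispersion term and gives a barrier that comes to 23.9 kcal/mol above the separated molecules, in electronic energy at B3LYP/def2-SVP//B3LYP-D3(BJ)/def2-SVP in the gas phase. Its account of the overall step is a reaction energy that comes to -21.6 kcal/mol between the separate, relaxed molecules of the two sides, in electronic energy at B3LYP/def2-SVP//B3LYP-D3(BJ)/def2-SVP in the gas phase. At B3LYP-D3(BJ)/def2-SVP, in electronic energy, the D3(BJ) dispersion term lowers the barrier, counted from the separated molecules, by 10.7 kcal/mol.

The next pair of levels shares one functional and differs in basis set. The opening member of the pair has a barrier that comes to 17.8 kcal/mol above the separated molecules, in electronic energy at M06-2X/6-311+G(d,p)//B3LYP-D3(BJ)/def2-SVP in the gas phase. For the two sides of the step it has a reaction energy that comes to -35.7 kcal/mol between the separate, relaxed molecules of the two sides, in electronic energy at M06-2X/6-311+G(d,p)//B3LYP-D3(BJ)/def2-SVP in the gas phase. With B3LYP-D3(BJ)/def2-SVP as the reference, M06-2X/6-311+G(d,p)//B3LYP-D3(BJ)/def2-SVP gives a barrier, counted from the separated molecules, that is 4.6 kcal/mol higher, in electronic energy in the gas phase.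

The other member of the pair, on its own basis set, has a barrier that comes to 21.1 kcal/mol above the separated molecules, in electronic energy at M06-2X/def2-TZVP//B3LYP-D3(BJ)/def2-SVP in the gas phase. Between the two sides it places a reaction energy that comes to -32.5 kcal/mol between the separate, relaxed molecules of the two sides, in electronic energy at M06-2X/def2-TZVP//B3LYP-D3(BJ)/def2-SVP in the gas phase. With B3LYP-D3(BJ)/def2-SVP as the reference, M06-2X/def2-TZVP//B3LYP-D3(BJ)/def2-SVP gives a barrier, counted from the separated molecules, that is 7.9 kcal/mol higher, in electronic energy in the gas phase.

One level remains, with a further functional. It assigns this saddle point a barrier that comes to 22.6 kcal/mol above the separated molecules, in electronic energy at ωB97X-D/def2-TZVP//B3LYP-D3(BJ)/def2-SVP in the gas phase. The two sides of the step stand apart by a reaction energy that comes to -30.6 kcal/mol between the separate, relaxed molecules of the two sides, in electronic energy at ωB97X-D/def2-TZVP//B3LYP-D3(BJ)/def2-SVP in the gas phase. With B3LYP-D3(BJ)/def2-SVP as the reference, ωB97X-D/def2-TZVP//B3LYP-D3(BJ)/def2-SVP gives a barrier, counted from the separated molecules, that is 9.4 kcal/mol higher, in electronic energy in the gas phase.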